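Two bonds must form in `C[N-:5][N+:9]#[C:2]C(F)(F)F.Fc1cc(F)cc([C:7]#[N:1])c1>>C[n:5]1[n:9][c:2](C(F)(F)F)[n:1][c:7]1-c1cc(F)cc(F)c1`: C2-N1 and N5-C7. No bond is drawn as breaking. As drawn, from left to right, this step is a 1,3-dipolar cycloaddition of a nitrile imine to a nitrile.

I read the structures atom by atom. N5 carries the methyl group and a formal negative charge. N9 is the central atom, with a formal positive charge, and it is triple-bonded to C2. C2 carries the trifluoromethyl group. In the other molecule, C7 is triple-bonded to N1, and C7 is bonded to the difluorophenyl ring. On the right of the arrow, N5, N9, C2, N1 and C7 make up a five-membered ring. Each keeps its place: the methyl group on N5, the trifluoromethyl group on C2, the difluorophenyl ring on C7. C2-N9 and N1-C7 are triple bonds on the left and ring bonds on the right.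

At the saddle point the reacting atoms form a ring of five atoms. That saddle point and the minima on both sides were optimised at B3LYP-D3(BJ)/def2-SVP in gas phase. Every other level is a single point on those geometries. So I have three questions. How high is the barrier at the geometry's own level? What does each other level give for this same saddle point? How far does each stand from the first number?

What follows is electronic energy at B3LYP-D3(BJ)/def2-SVP in the gas phase wherever nothing else is named, with each barrier counted from the separated molecules. My starting number is a 4.0 kcal/mol barrier in electronic energy above the separated molecules at B3LYP-D3(BJ)/def2-SVP in the gas phase.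

Now the other levels, one name at a time, each basis set in turn. The first single point brings a 3.8 kcal/mol barrier in electronic energy above the separated molecules at PBE0-D3(BJ)/def2-SVP//B3LYP-D3(BJ)/def2-SVP in the gas phase. Its partner with the second basis set brings a 7.1 kcal/mol barrier in electronic energy above the separated molecules at PBE0-D3(BJ)/def2-TZVP//B3LYP-D3(BJ)/def2-SVP in the gas phase. The next name gives a 7.3 kcal/mol barrier in electronic energy above the separated molecules at M06-2X/6-31G(d)//B3LYP-D3(BJ)/def2-SVP in the gas phase. The remaining pair opens with an 8.7 kcal/mol barrier in electronic energy above the separated molecules at ωB97X-D/6-311+G(d,p)//B3LYP-D3(BJ)/def2-SVP in the gas phase. It closes with a 10.7 kcal/mol barrier in electronic energy above the separated molecules at ωB97X-D/def2-TZVP//B3LYP-D3(BJ)/def2-SVP in the gas phase.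

I turn to the two ends of the path, in the same order. The calculation starts me with a -87.6 kcal/mol reaction energy in electronic energy between the separate, relaxed molecules of the two sides at B3LYP-D3(BJ)/def2-SVP in the gas phase. Next I note a -99.0 kcal/mol reaction energy in electronic energy between the separate, relaxed molecules of the two sides at PBE0-D3(BJ)/def2-SVP//B3LYP-D3(BJ)/def2-SVP in the gas phase. Its partner has a -91.1 kcal/mol reaction energy in electronic energy between the separate, relaxed molecules of the two sides at PBE0-D3(BJ)/def2-TZVP//B3LYP-D3(BJ)/def2-SVP in the gas phase. Then comes a -93.7 kcal/mol reaction energy in electronic energy between the separate, relaxed molecules of the two sides at M06-2X/6-31G(d)//B3LYP-D3(BJ)/def2-SVP in the gas phase. The remaining pair opens with a -89.8 kcal/mol reaction energy in electronic energy between the separate, relaxed molecules of the two sides at ωB97X-D/6-311+G(d,p)//B3LYP-D3(BJ)/def2-SVP in the gas phase. It closes with a -88.1 kcal/mol reaction energy in electronic energy between the separate, relaxed molecules of the two sides at ωB97X-D/def2-TZVP//B3LYP-D3(BJ)/def2-SVP in the gas phase.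

Back to the saddle point, and to the third question. I set each barrier against the starting number, keeping the same order. First, in electronic energy in the gas phase, the change from B3LYP-D3(BJ)/def2-SVP to PBE0-D3(BJ)/def2-SVP//B3LYP-D3(BJ)/def2-SVP moves the barrier, counted from the separated molecules, by 0.2 kcal/mol, which counts as about the same. Next, in electronic energy in the gas phase, the change from B3LYP-D3(BJ)/def2-SVP to PBE0-D3(BJ)/def2-TZVP//B3LYP-D3(BJ)/def2-SVP raises the barrier, counted from the separated molecules, by 3.1 kcal/mol. Then, in electronic energy in the gas phase, the change from B3LYP-D3(BJ)/def2-SVP to M06-2X/6-31G(d)//B3LYP-D3(BJ)/def2-SVP raises the barrier, counted from the separated molecules, by 3.3 kcal/mol. After that, in electronic energy in the gas phase, the change from B3LYP-D3(BJ)/def2-SVP to ωB97X-D/6-311+G(d,p)//B3LYP-D3(BJ)/def2-SVP raises the barrier, counted from the separated molecules, by 4.7 kcal/mol. Finally, in electronic energy in the gas phase, the change from B3LYP-D3(BJ)/def2-SVP to ωB97X-D/def2-TZVP//B3LYP-D3(BJ)/def2-SVP raises the barrier, counted from the separated molecules, by 6.7 kcal/mol.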